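Notes on one step, for my later self. The forecaster saw the structures, the bonds that change, the level and the medium, and it saw no number of the calculation. Start where it started, with the drawing: `CC(C)/[CH:9]=[S+:4]/[O-:8].c1ccc(C[C:6]#[CH:1])nc1>>CC(C)[C@H:9]1[S:4][O:8][CH:1]=[C:6]1Cc1ccccn1`.

The step drawn here, read from left to right, is a 1,3-dipolar cycloaddition of a sulfine (a thiocarbonyl oxide) to an alkyne.

Partner A is `CC(C)/[CH:9]=[S+:4]/[O-:8]`, which bears S4, O8 and C9, and partner B is `[CH:1]#[C:6]Cc1ccccn1`, which bears C1 and C6.

Reading partner A from the left: an isopropyl group sits on C9, C9 carries one hydrogen and is double-bonded to S4, S4 has a positive formal charge, and O8 on S4 has a negative one. Partner B is a terminal alkyne. C1 carries the hydrogen, C6 is the inner carbon of the triple bond, and a methylene group links C6 to a pyridine ring. Two bonds form, C9-C6 and O8-C1, and these close a ring of five atoms: C9, S4, O8, C1 and C6. In the drawn product, C9-S4 drops to a single bond, and C1 and C6 share a double bond inside the ring.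

The forecaster reasoned that sulfines are sluggish dipoles, with a carbon-sulfur double bond that is a poor donor and a poor acceptor. The forecaster thought that an unactivated alkyne would be a poor dipolarophile, and that the pyridylmethyl group would neither donate to the triple bond nor accept from it. The forecaster expected the isopropyl group on C9 to add cost during the approach of C9 to C6. The forecaster assumed that the loss of translational and rotational entropy would add to the free energy barrier. The forecaster concluded that all this should push the free energy barrier above what activated dipoles should show.

For the geometry, the forecaster reasoned that the softer sulfine carbon should attack the inner alkyne carbon. The forecaster argued that O8 would bear the negative charge and, mistakenly, that C1 would be the more hydridic end; a terminal alkyne C-H is weakly acidic, not hydridic. The forecaster expected C9-C6 to be the shorter of the two forming bonds at the saddle point and O8-C1 the longer. The forecaster concluded that the transition state should be early, since both bonds would still be long.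

Now to the calculation, one item at a time, geometry before energy. The saddle point carries a single imaginary frequency of 470i cm-1. Take the carbon end of the new ring. The optimised structure has C9-C6 measuring 2.27 Å at the transition state. The forecast of 2.20 Å for C9-C6 was 0.07 Å too short, which counts as a hit. On the oxygen side, the saddle point has O8-C1 measuring 2.07 Å. The forecast of 2.40 Å for O8-C1 was 0.33 Å too long. The guess that C9-C6 would be the shorter forming bond at the saddle point did not hold. For scale, the path has C9-C6 measuring 1.52 Å at the product end of the path and O8-C1 measuring 1.35 Å.

Lengths give one view of how far the bonds have come, and bond orders give another. The bond orders are of Wiberg's kind, in the IAO basis and the charges are IAO charges, at B3LYP-D3(BJ)/def2-SVP. The new bonds stand at a bond order of 0.33 for C9-C6 at the transition state and a bond order of 0.34 for O8-C1. The bonds present from the start carry a bond order of 1.34 for C9-S4, a bond order of 2.47 for C6-C1 and a bond order of 1.14 for S4-O8. The two forming bonds have made 32% of their change in bond order on average. The blind forecast that the transition state would be early holds: the saddle point is early. Along the path the bonds change in one stage.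

Next, the orbitals and the charge between the partners. On the orbital side the calculation has the HOMO of partner A at -6.7 eV at B3LYP-D3(BJ)/def2-SVP and the LUMO of partner A at -1.9 eV at B3LYP-D3(BJ)/def2-SVP. Next to those stand the HOMO of partner B at -7.0 eV at B3LYP-D3(BJ)/def2-SVP and the LUMO of partner B at -0.9 eV at B3LYP-D3(BJ)/def2-SVP. Pairing them across, the gap from the HOMO of partner B to the LUMO of partner A at B3LYP-D3(BJ)/def2-SVP, 5.1 eV, is smaller than the gap from the HOMO of partner A to the LUMO of partner B at B3LYP-D3(BJ)/def2-SVP, 5.7 eV. Then the charge itself: partner A has taken up 0.03 e of charge at the transition state, and partner B has given up 0.03 e of charge at the transition state.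

That leaves the energy. The level is ωB97M-V/def2-TZVP//B3LYP-D3(BJ)/def2-SVP in the gas phase and the energies are given in free energy (harmonic, 1 M), unless something else is named; a barrier is counted from the separated molecules. The electronic climb splits by partner: the 12.3 kcal/mol of electronic energy to distort partner A, the 12.1 kcal/mol of electronic energy to distort partner B and the electronic interaction energy of -14.6 kcal/mol between them add up to the barrier of 9.8 kcal/mol in electronic energy above the separated molecules at B3LYP-D3(BJ)/def2-SVP in the gas phase. Over the whole step the calculation has a reaction energy of -37.1 kcal/mol in free energy (harmonic, 1 M) between the separate, relaxed molecules of the two sides at ωB97M-V/def2-TZVP//B3LYP-D3(BJ)/def2-SVP in the gas phase. Two continuum media come next. Going from the gas phase to the SMD (solvation model based on density) continuum model of toluene at B3LYP-D3(BJ)/def2-SVP, in electronic energy, raises the barrier, counted from the separated molecules, by 2.3 kcal/mol. Going from the gas phase to the SMD (solvation model based on density) continuum model of acetonitrile at B3LYP-D3(BJ)/def2-SVP, in electronic energy, raises the barrier, counted from the separated molecules, by 3.3 kcal/mol.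

Last comes the free energy climb. On the geometries optimised at B3LYP-D3(BJ)/def2-SVP, the saddle point's and those of the minima on both sides, the barrier in free energy (harmonic, 1 M) above the separated molecules in the gas phase comes to 23.3 kcal/mol at B3LYP-D3(BJ)/def2-SVP, 23.2 kcal/mol at B3LYP-D3(BJ)/6-31G(d), 32.4 kcal/mol at B3LYP-D3(BJ)/def2-TZVP, 37.1 kcal/mol at ωB97X-D/def2-TZVP and 34.7 kcal/mol at ωB97M-V/def2-TZVP. The blind forecast of 30.0 kcal/mol for the barrier in free energy (harmonic, 1 M) above the separated molecules at ωB97M-V/def2-TZVP//B3LYP-D3(BJ)/def2-SVP in the gas phase was 4.7 kcal/mol too low.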